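I start with what the forecaster could see. It saw the structures and the bonds that change. It saw no number from the calculation. Here is the drawing it had: `CC[C:8]([CH:6]=[CH2:9])=[CH2:4].CC(=O)/[CH:5]=[CH:7]/Cl>>CC[C:8]1=[CH:6][CH2:9][C@H:7](Cl)[C@@H:5](C(C)=O)[CH2:4]1`.

As drawn, from left to right, this step is a Diels-Alder reaction.

Partner A is `[CH2:9]=[CH:6][C:8](=[CH2:4])CC`, which bears C4, C6, C8 and C9, and partner B is `CC(=O)/[CH:5]=[CH:7]/Cl`, which bears C5 and C7.

I read the drawing atom by atom. C4 and C9 are the two end carbons of the four-carbon chain in partner A. C8 carries the ethyl group. C5 carries the acetyl group. C7 carries the chlorine. Two bonds form: C9-C7 and C4-C5. C7-C5 drops to a single bond. C9-C6 and C8-C4 drop to single bonds, and C6-C8 rises to a double bond. A six-membered ring closes.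

What could anyone make of this from the drawing alone? The forecaster reasoned that the acetyl group would pull electron density toward C5. The forecaster judged that the barrier should lie in the normal range for an activated alkene adding to a simple alkylated diene. The forecaster argued that C4 and C5 would form the less favoured pairing of orbital coefficients. That pairing should raise the barrier a bit. The forecaster reasoned that C7 should carry the larger lobe of the empty orbital of partner B. It expected C9-C7 to be the shorter forming bond at the transition state, with C4-C5 expected to stay longer. The chlorine on C7 was thought to stretch C9-C7 slightly. The forecaster reasoned that a step releasing energy should reach its transition state with the new bonds still long. The forecaster concluded that the transition state would be early.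

Now I turn to the calculation. I want the saddle point itself before anything else. The optimised saddle point carries a single imaginary frequency of 462i cm-1. The path has a single stage. How does that motion divide between the two new bonds? C9-C7 makes up 71% of the stretching of the two forming bonds in the imaginary mode. C4-C5 makes up 29% of the stretching of the two forming bonds in the imaginary mode.

Now the geometry, one bond at a time. The optimised structure has C9-C7 at 2.08 Å at the transition state. The forecast of 2.18 Å for C9-C7 turned out 0.10 Å too long, which counts as a hit. I take the other new bond next. The same structure has C4-C5 at 2.44 Å. The forecast of 2.45 Å for C4-C5 turned out 0.01 Å too long, which counts as a hit. For scale, I want the finished bonds. I note C9-C7 at 1.54 Å at the product end of the path and C4-C5 at 1.55 Å.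

Lengths leave one question open: how far has each bond come? By bond order is meant the Wiberg bond order in the IAO basis, by charge the IAO charge, at B3LYP-D3(BJ)/def2-SVP. For the new bonds I find C9-C7 with a bond order of 0.46 at the transition state and C4-C5 with a bond order of 0.26. Inside partner A I find C6-C8 with a bond order of 1.33, C9-C6 with a bond order of 1.45 and C8-C4 with a bond order of 1.52. Inside partner B I find C7-C5 with a bond order of 1.41. I convert the new bonds to progress. C9-C7 has covered 46% of the way to its product bond order, and C4-C5 has covered 26% of the way to its product bond order. The two forming bonds have made 36% of their change in bond order on average. The blind forecast that the transition state would be early holds: the transition state is early. Along the path C4-C5 lags behind C9-C7.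

Next, the orbitals. Which pairing of occupied and empty orbitals stands closer? The gap from the HOMO of partner A to the LUMO of partner B at B3LYP-D3(BJ)/def2-SVP, 4.5 eV, is smaller than the gap from the HOMO of partner B to the LUMO of partner A at B3LYP-D3(BJ)/def2-SVP, 6.3 eV.

Energy comes now. The setting, unless another is named: electronic energy, ωB97M-V/def2-TZVP//B3LYP-D3(BJ)/def2-SVP, the gas phase, with a barrier measured from the separated molecules. I take the two ends of the step. Between them lies a -49.3 kcal/mol reaction energy at ωB97M-V/def2-TZVP//B3LYP-D3(BJ)/def2-SVP in the gas phase, in electronic energy, between the separate, relaxed molecules of the two sides.

Then the saddle point, in parts. Each partner must distort to reach it. The electronic distortion energy of partner B at B3LYP-D3(BJ)/def2-SVP in the gas phase, 13.5 kcal/mol, is smaller than that of partner A, 19.4 kcal/mol. The 19.4 kcal/mol of electronic energy to distort partner A, the 13.5 kcal/mol of electronic energy to distort partner B and the electronic interaction energy of -23.6 kcal/mol between them add up to the barrier of 9.3 kcal/mol in electronic energy above the separated molecules at B3LYP-D3(BJ)/def2-SVP in the gas phase.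

One number remains, the climb itself. For the step I arrive at a 16.2 kcal/mol barrier at ωB97M-V/def2-TZVP//B3LYP-D3(BJ)/def2-SVP in the gas phase, in electronic energy, above the separated molecules. The blind forecast of 18.0 kcal/mol for the barrier in electronic energy above the separated molecules at ωB97M-V/def2-TZVP//B3LYP-D3(BJ)/def2-SVP in the gas phase turned out 1.8 kcal/mol too high, which counts as a hit.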